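`C[C:8](N)([CH3:9])[C@H:7](N)[OH:5]`

What sits on the reacting atoms? C7 bears O5 as a hydroxyl group, an amino group and one hydrogen. Its neighbour C8 bears an amino group, a methyl group and the methyl group C9. The reaction as drawn is `C[C:8](N)([CH3:9])[C@H:7](N)[OH:5]>>C[C@:8](N)([OH:5])[C@@H:7](N)[CH3:9]`. Read from the labels, C7-C9 forms and C8-O5 forms, while C8-C9 breaks and C7-O5 breaks. The hydroxyl group thus moves from C7 to C8, and C9 moves from C8 to C7. At the transition state the reacting atoms form a ring of four atoms.

What could be inferred from this alone? The forecaster pictured one transition state with both groups bridging C7 and C8. The forecaster reasoned that the exchange would be costly because two bonds would have to break partly at once without charge separation to help. It thought that amino donation and the bridging power of oxygen would soften that cost only somewhat. The forecaster argued that the amino lone pair on C7 would push into the stretching C7-O5 bond. It reasoned that oxygen would bridge better than a methyl carbon. It concluded that C7-O5 should change before C8-C9. The path should then run in two stages, an oxygen-bridged stage and then the methyl shift. The forecaster reasoned that isomers of similar bonding should lie close in energy, and that the transition state should therefore sit near the middle of the path.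

Barriers are counted from the minimum at the reactant end of the path; unless something else is named they are given in electronic energy, in the gas phase, at B3LYP-D3(BJ)/def2-SVP. Bond orders are Wiberg bond orders in the IAO basis.

How high is the barrier to this exchange? The calculation gives an 89.3 kcal/mol barrier in electronic energy above the minimum at the reactant end of the path at ωB97M-V/def2-TZVP//B3LYP-D3(BJ)/def2-SVP in the gas phase. The path itself carries an 86.3 kcal/mol barrier in electronic energy above the minimum at the reactant end of the path at B3LYP-D3(BJ)/def2-SVP in the gas phase. The blind forecast of 52.0 kcal/mol for the barrier in electronic energy above the minimum at the reactant end of the path at B3LYP-D3(BJ)/def2-SVP in the gas phase lies 34.3 kcal/mol under the calculated value.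

Where on the path does the saddle point stand? The transition state lies at 35% of the stretch of the path in which the bonds change. The blind forecast that the transition state would be central holds: judged by how far the bond changes have come at the transition state, 47% on average (under 40% early, over 60% late), the transition state is central; the per cent of the stretch says where it lies on the way, which is another measure.

And what of C7-C9 and C8-C9 further along? 51% into the stretch of the path in which the bonds change, the electronic energy at B3LYP-D3(BJ)/def2-SVP in the gas phase stands at 67.7 kcal/mol above the minimum at the reactant end of the path; C7-C9 is 1.80 Å long (bond order 0.81), C8-O5 is 2.41 Å long (0.19), C8-C9 is 2.31 Å long (0.06), C7-O5 is 2.33 Å long (0.04).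

Does C8-O5 keep pace with the bond that O5 leaves? Along the path C7-O5 changes before C8-O5. And against C7-C9? Along the path C8-O5 lags behind C7-C9. Turning to C7-O5 and C8-C9, the blind forecast that C7-O5 would change before C8-C9 along the path stays open: the calculation does not settle it. And the shape of the whole path? The forecast that the path would run in two stages does not hold: the path has a single stage.

At what point of the stretch does C8-O5 reach its midpoint? C8-O5 is half changed at 74% of the stretch of the path in which the bonds change. And how does O5 stand toward C8 at the close of the stretch? 99% into the stretch of the path in which the bonds change, the electronic energy at B3LYP-D3(BJ)/def2-SVP in the gas phase stands at 14.3 kcal/mol above the minimum at the reactant end of the path; C7-C9 is 1.53 Å long (bond order 1.00), C8-O5 is 1.76 Å long (0.70), C8-C9 is 2.57 Å long (0.01), C7-O5 is 2.45 Å long (0.01). At 99% of that stretch the path is not yet at its end: the energy there lies 19.4 kcal/mol above the minimum at the product end of the path. The step has a reaction energy of -5.1 kcal/mol in electronic energy between the minima at the two ends of the path at B3LYP-D3(BJ)/def2-SVP in the gas phase.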